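`CO[C:8]1=[CH:10][C@H:6]2[CH:7]=[C:9](C(F)(F)F)[C@@H:1]1[C:4](=O)[O:3]2>>O=[C:4]=[O:3].CO[c:8]1[cH:1][c:9](C(F)(F)F)[cH:7][cH:6][cH:10]1`

`CO[C:8]1=[CH:10][C@@H:6]2[CH:7]=[C:9](c3ccccc3)[C@H:1]1[C:4](=O)[O:3]2>>O=[C:4]=[O:3].CO[c:8]1[cH:1][c:9](-c2ccccc2)[cH:7][cH:6][cH:10]1`

As drawn, from left to right, either reaction is a retro-Diels-Alder loss of carbon dioxide from the bicyclic adduct of a 2-pyrone and an alkyne.

Both the trifluoromethyl member and the phenyl member start from one bicyclic skeleton. A six-membered carbon ring runs through C1, C8, C10, C6, C7 and C9 and back to C1, and C1 and C6 are the bridgeheads. Three two-atom bridges join them. One bridge is C8 and C10, linked by a double bond, with a methoxy group on C8. The second is C9 and C7, also linked by a double bond. The third is the carbonyl carbon C4 and the ring oxygen O3, with C4 bonded to C1 and O3 bonded to C6.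

In both reactions two bonds break, C1-C4 and C6-O3, and these are the two bonds that tie the third bridge to the bridgeheads. Between atoms that start apart, none forms. C4 and O3 leave with the carbonyl oxygen as carbon dioxide, in which O3-C4 rises to a double bond.

The one group that is changed sits on C9: a trifluoromethyl group in the trifluoromethyl member, a phenyl group in the phenyl member. C9 is bonded to C1, so the group stands next to an atom that loses a bond, and C9 itself lies on neither bond that breaks. The six ring carbons end as a benzene ring, the second product, with the methoxy group on C8 and the changed group on C9, the two carbons that flank C1.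

Gaps of 1.0 kcal/mol or less are left uncalled; no structure is optimised anew for either level: the geometries are those of B3LYP-D3(BJ)/def2-SVP; both members' barriers are counted from the reactant at its lowest located minimum; the barriers are given in electronic energy, in the gas phase.

The barriers at B3LYP-D3(BJ)/def2-SVP are 14.8 kcal/mol for the trifluoromethyl member and 11.5 kcal/mol for the phenyl member: the two lie 3.3 kcal/mol apart, and the phenyl member has the lower barrier.

At B3LYP-D3(BJ)/def2-TZVP the barrier is 13.3 kcal/mol for the trifluoromethyl member and 9.8 kcal/mol for the phenyl member, a gap of 3.5 kcal/mol with the phenyl member as the lower.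

With the change of level the trifluoromethyl member's barrier moves by -1.5 kcal/mol and the phenyl member's by -1.7 kcal/mol; taken as the phenyl member's barrier less the trifluoromethyl member's, the gap is -3.3 kcal/mol at B3LYP-D3(BJ)/def2-SVP and -3.5 kcal/mol at B3LYP-D3(BJ)/def2-TZVP, a move of 0.2 kcal/mol.

Among 329 counted pairs that 247 reactions of the class form, barriers move by 1.6 kcal/mol in the median, gaps by 0.2 kcal/mol, each taken without its sign; in eight of ten pairs the gap moves by 0.3 kcal/mol at most; the order that is called at B3LYP-D3(BJ)/def2-SVP, in 129 pairs, stands at B3LYP-D3(BJ)/def2-TZVP in 111, is turned round in none and is too close to call in 18; the class's count takes in this pair too.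

Turning to a further pair of the class, what the gap is at B3LYP-D3(BJ)/def2-SVP serves as the estimate at B3LYP-D3(BJ)/def2-TZVP, and eight of ten stay within 0.3 kcal/mol of that; the barriers themselves move at least twice as far: 1.6 kcal/mol in the median against 0.2 kcal/mol; these numbers leave aside how near either level comes to the truth.

This pair's own move of the gap, 0.2 kcal/mol, lies within the 0.3 kcal/mol that covers eight cases of ten; the phenyl member has the lower barrier at B3LYP-D3(BJ)/def2-SVP and at B3LYP-D3(BJ)/def2-TZVP alike: the order holds.

How often such an estimate holds was counted on some computed cases of the class; for further cases it may hold less often.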